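`Fc1cccc([C:8]#[N+:5][O-:9])c1.C[C:6]#[C:4]CO`

C8 is a carbon with two neighbours: a phenyl ring that bears a fluorine meta to the point of attachment, and N5. N5 carries the formal positive charge and is bonded in turn to O9, which carries the formal negative charge. So C8, N5 and O9 form a chain of three atoms, with a triple bond between C8 and N5. The fluorine sits on the ring, on neither of the reacting atoms. The other molecule is an alkyne: C6 bears a methyl group, C4 bears a hydroxymethyl group, and a triple bond joins the two carbons. Neither C4 nor C6 carries a hydrogen. Written out, the reaction is `Fc1cccc([C:8]#[N+:5][O-:9])c1.C[C:6]#[C:4]CO>>C[c:6]1[o:9][n:5][c:8](-c2cccc(F)c2)[c:4]1CO`.

As drawn, from left to right, this step is a 1,3-dipolar cycloaddition of a nitrile oxide to an alkyne.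

The drawing names two bonds that form, C8-C4 and O9-C6. The two ends of the chain, C8 and O9, are the atoms that meet C4 and C6. In the drawn product O9, N5, C8, C4 and C6 make up a ring of five atoms, with the methyl group on C6, the hydroxymethyl group on C4 and the fluorinated phenyl ring on C8. C8-N5 and C4-C6, both triple on the left of the drawing, stand in that ring on the right.

The questions now go to the calculation, and its numbers need a setting. The setting, unless another is named: electronic energy, B3LYP-D3(BJ)/def2-SVP, the gas phase; a barrier is measured from the complex of the two partners. By bond order is meant the Wiberg bond order in the IAO basis, by charge the IAO charge. Along the path the bonds change in one stage.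

Where on the path does the transition state lie? The transition state comes at 24% of the stretch of the path in which the bonds change.

What lengths and bond orders do C8-C4 and O9-C6 have at the transition state? Once 24% of the stretch of the path in which the bonds change lies behind, the electronic energy at B3LYP-D3(BJ)/def2-SVP in the gas phase has come to 18.4 kcal/mol above the complex of the two partners; C8-C4 measures 2.23 Å (bond order 0.26), O9-C6 measures 2.32 Å (0.19).

How high does the barrier stand? The calculation gives an 18.4 kcal/mol barrier in electronic energy above the complex of the two partners at B3LYP-D3(BJ)/def2-SVP in the gas phase. Beside it stands a 20.3 kcal/mol barrier in electronic energy above the complex of the two partners at ωB97M-V/def2-TZVP//B3LYP-D3(BJ)/def2-SVP in the gas phase.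

How far have C8-C4 and O9-C6 come at the transition state? Early or late is judged here by the bond orders: on average the two forming bonds have come 19% of their way at the transition state (early under 40%, late over 60%), which makes it early; the place on the way, in per cent of the stretch, is a second measure.

Where do C8-C4 and O9-C6 stand past the transition state? Once 75% of the stretch of the path in which the bonds change lies behind, the electronic energy at B3LYP-D3(BJ)/def2-SVP in the gas phase has come to 25.1 kcal/mol below the complex of the two partners; C8-C4 measures 1.61 Å (bond order 1.00), O9-C6 measures 1.77 Å (0.79). The point at 75% of that stretch is not the path's end: its energy stands 49.0 kcal/mol above the minimum at the product end of the path. The step comes with a reaction energy of -74.1 kcal/mol in electronic energy between the minima at the two ends of the path at B3LYP-D3(BJ)/def2-SVP in the gas phase.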